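`[N-:8]=[N+:9]=[O:4].C=CCOC(=O)[CH:3]=[CH2:7]`

On this drawing I have to make O4-C7 and N8-C3, and I have to take O4-N9 and C7-C3 down from double bonds: `[N-:8]=[N+:9]=[O:4].C=CCOC(=O)[CH:3]=[CH2:7]>>C=CCOC(=O)[C@H:3]1[N:8]=[N:9][O:4][CH2:7]1`. As drawn, from left to right, this step is a 1,3-dipolar cycloaddition of nitrous oxide to an alkene.

The small partner, `[N-:8]=[N+:9]=[O:4]`, is a chain of three atoms: N8 at one end, N9 in the middle, O4 at the other end. As drawn, N8 carries the negative formal charge, N9 carries the positive one, and N9 has a double bond to each of its neighbours.

The other partner, `C=CCOC(=O)[CH:3]=[CH2:7]`, is the allyl ester of acrylic acid. It has two carbon-carbon double bonds, and the one that reacts joins C3 and C7. C3 carries the ester group and one hydrogen. C7 is a methylene end with two hydrogens. The second double bond belongs to the allyl group, attached through the ester oxygen, and it comes through the drawing unchanged.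

Now the changes, as a bench chemist reads them off the arrow. O4-C7 forms, joining the oxygen end of the chain to the methylene end of the alkene. N8-C3 forms, joining the nitrogen end of the chain to the carbon that holds the ester group. O4-N9 drops to a single bond. C7-C3 drops to a single bond. Nothing leaves: every atom of both partners is present on the right of the arrow, and there is no by-product to deal with.

What is new in `C=CCOC(=O)[C@@H:3]1[CH2:7][O:4][N:9]=[N:8]1` is a five-membered ring of C3, N8, N9, O4 and C7, with no formal charges left on it. N8 now bears C3, O4 now bears C7, and C3 has four different neighbours, which makes it a stereocentre, drawn as one hand.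

Both barriers count from the separated molecules, at B3LYP-D3(BJ)/def2-SVP, with geometries and harmonic frequencies of that level, as ideal gases at 298.15 K and 1 atm each; in this class two molecules meet at the saddle point. From electronic to Gibbs free energy a barrier adds three changes: zero-point energy, thermal enthalpy, and entropy times minus the temperature. In electronic energy 22.2 kcal/mol, in free energy 34.6 kcal/mol: this reaction's correction comes to +12.4 kcal/mol. Two molecules become one unit at the saddle point, so free motion turns into vibration: the entropy term alone comes to +12.1 kcal/mol. 76 reactions counted for the class: a median correction of +12.0 kcal/mol, four in five between +11.7 kcal/mol and +12.3 kcal/mol; here it lies over that range. A margin of 0.3 kcal/mol around the electronic barrier plus 12.0 kcal/mol took in at least four in five of these reactions: keep it for a further reaction. Here: 22.2 kcal/mol plus 12.0 kcal/mol makes 34.2 kcal/mol, against 34.6 kcal/mol computed: 0.4 kcal/mol apart, outside the margin.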